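The reaction as drawn is `CC(Cl)=[C:6]=[O:7].O=[C:4]=[CH:9]C(F)(F)F>>C/C(Cl)=[C:6]1\[O:7][C:4](=O)[C@@H:9]1C(F)(F)F`. On the left, C6 is the central carbon of a ketene: it is double-bonded to O7 and to a carbon that bears a methyl group and a chlorine. C4 is the central carbon of the other ketene: it is double-bonded to its oxygen and to C9, and C9 carries one hydrogen and the trifluoromethyl group. The step drawn here, read from left to right, is a [2+2] cycloaddition of two ketenes to a 4-alkylidene beta-lactone (the diketene type). The product as drawn holds a four-membered ring with a carbonyl group and an exocyclic carbon-carbon double bond. The methyl group and the chlorine stay on the exocyclic carbon. C9-C6 forms and C4-O7 forms, while C9-C4 drops to a single bond and C6-O7 drops to a single bond.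

From the structures one would expect the trifluoromethyl group to make C9 a poorer nucleophile and to stabilize its ketene. The forecaster reasoned that this would raise the barrier. The forecaster mistakenly judged that the chlorine and the methyl group would stabilize the starting ketene too; chlorine in fact destabilizes a ketene. On the forecaster's premises, the barrier should stand somewhat above that of two small ketenes. The forecaster reasoned that two pi bonds would be exchanged for two sigma bonds and that the step should release energy. The forecaster expected the four-membered ring and the loss of the supposed stabilization of the ketenes to temper this release.

For the numbers that follow, energies are given in electronic energy at ωB97M-V/def2-TZVP//B3LYP-D3(BJ)/def2-SVP in the gas phase, unless something else is named, and a barrier is counted from the separated molecules. The calculation finds a barrier of 22.6 kcal/mol in electronic energy above the separated molecules at ωB97M-V/def2-TZVP//B3LYP-D3(BJ)/def2-SVP in the gas phase. The blind forecast of 28.0 kcal/mol for the barrier in electronic energy above the separated molecules at ωB97M-V/def2-TZVP//B3LYP-D3(BJ)/def2-SVP in the gas phase lies 5.4 kcal/mol over the calculated value.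

The separated molecules are one possible zero of the count. The two ketenes can also meet before they react, and the count then has a second zero. The climb now comes to a barrier of 26.3 kcal/mol in electronic energy above the complex of the two partners at ωB97M-V/def2-TZVP//B3LYP-D3(BJ)/def2-SVP in the gas phase. The distance between the two zeros can be stated for the geometry's own level as well. Counted from the complex of the two partners the barrier in electronic energy at B3LYP-D3(BJ)/def2-SVP in the gas phase is 6.0 kcal/mol higher than counted from the separated molecules. One caution: in a basis of this size each partner borrows the other's basis functions once the two are close, which lowers the complex and the transition state by a few kcal/mol against the separated molecules (basis-set superposition).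

Next the method changes while the structures of the saddle point and the minima stay as they are. Keeping the structures of the saddle point and of the minima on both sides as B3LYP-D3(BJ)/def2-SVP gave them, the barrier in electronic energy above the separated molecules in the gas phase is 20.6 kcal/mol at B3LYP-D3(BJ)/def2-SVP, 20.3 kcal/mol at M06-2X/6-31G(d), 17.9 kcal/mol at PBE0-D3(BJ)/def2-SVP, 25.2 kcal/mol at ωB97X-D/def2-TZVP and 22.6 kcal/mol at ωB97M-V/def2-TZVP. Taking the shifts one at a time, set against B3LYP-D3(BJ)/def2-SVP, M06-2X/6-31G(d)//B3LYP-D3(BJ)/def2-SVP moves the barrier, counted from the separated molecules, by 0.3 kcal/mol, which counts as about the same, both in electronic energy in the gas phase. Next, set against B3LYP-D3(BJ)/def2-SVP, PBE0-D3(BJ)/def2-SVP//B3LYP-D3(BJ)/def2-SVP lowers the barrier, counted from the separated molecules, by 2.7 kcal/mol, both in electronic energy in the gas phase. Then, set against B3LYP-D3(BJ)/def2-SVP, ωB97X-D/def2-TZVP//B3LYP-D3(BJ)/def2-SVP raises the barrier, counted from the separated molecules, by 4.6 kcal/mol, both in electronic energy in the gas phase.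

What remains is where the step leads. The end of the step brings a -34.3 kcal/mol reaction energy in electronic energy between the separate, relaxed molecules of the two sides at ωB97M-V/def2-TZVP//B3LYP-D3(BJ)/def2-SVP in the gas phase. On the energy of the whole step, the blind forecast of -22.0 kcal/mol for the reaction energy in electronic energy between the separate, relaxed molecules of the two sides at ωB97M-V/def2-TZVP//B3LYP-D3(BJ)/def2-SVP in the gas phase lies 12.3 kcal/mol over the calculated value. Along the path itself, the calculation reports a -30.6 kcal/mol reaction energy in electronic energy between the minima at the two ends of the path at ωB97M-V/def2-TZVP//B3LYP-D3(BJ)/def2-SVP in the gas phase. The same two ends also carry a -29.0 kcal/mol reaction energy in electronic energy between the minima at the two ends of the path at B3LYP-D3(BJ)/def2-SVP in the gas phase.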